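`C1CC1[N+:6](=[CH2:4])[O-:5].C[C:3]#[C:9]c1ccccc1Cl`

Let us begin with what has to be made: the two new bonds are C4-C3 and O5-C9, and we write them on the board in the step as drawn, `C1CC1[N+:6](=[CH2:4])[O-:5].C[C:3]#[C:9]c1ccccc1Cl>>C[C:3]1=[C:9](c2ccccc2Cl)[O:5][N:6](C2CC2)[CH2:4]1`. The step drawn here, read from left to right, is a 1,3-dipolar cycloaddition of a nitrone to an alkyne.

We read the left-hand side atom by atom. In `C1CC1[N+:6](=[CH2:4])[O-:5]` the methylene carbon C4 is doubly bonded to N6, N6 carries the cyclopropyl group and the formal positive charge, and O5 is singly bonded to N6 and carries the formal negative charge. In `C[C:3]#[C:9]c1ccccc1Cl` C3 and C9 are joined by a triple bond; C3 bears a methyl group, and C9 bears a benzene ring with a chlorine on the carbon next to the point of attachment. The atoms C4 and O5 are the two ends of the chain C4, N6, O5, and C3 and C9 are the two ends of the triple bond, so each new bond joins an end of one molecule to an end of the other.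

On the right-hand side, `C[C:3]1=[C:9](c2ccccc2Cl)[O:5][N:6](C2CC2)[CH2:4]1` holds a ring of five atoms: O5, N6, C4, C3 and C9. As for what has to be broken, the drawing loses no bond outright. C4-N6 drops to a single bond. C3-C9 is drawn triple on the left and double on the right. The formal charges on N6 and O5 are gone on the right.

That is what the drawing tells us, and for the path we turn to the calculation. Two conventions go on the board. Here the level is B3LYP-D3(BJ)/def2-SVP in the gas phase, energies are told in electronic energy and a barrier is measured from the complex of the two partners, save where something else is named. By bond order is meant the Wiberg bond order in the IAO basis.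

We start by looking at the atom pairs C4, C3 and O5, C9 on the way up: 26% into the stretch of the path in which the bonds change, the electronic energy at B3LYP-D3(BJ)/def2-SVP in the gas phase stands at 15.3 kcal/mol above the complex of the two partners; C4-C3 is 2.27 Å long (bond order 0.22), O5-C9 is 2.36 Å long (0.15).

Where does the transition state lie? The transition state comes at 37% of the stretch of the path in which the bonds change.

How high does it stand? The calculation gives a barrier that comes to 16.8 kcal/mol above the complex of the two partners, in electronic energy at B3LYP-D3(BJ)/def2-SVP in the gas phase. Beside that figure stands a barrier that comes to 20.8 kcal/mol above the complex of the two partners, in electronic energy at ωB97M-V/def2-TZVP//B3LYP-D3(BJ)/def2-SVP in the gas phase.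

How far have the two forming bonds come at this saddle point? At the transition state the two forming bonds stand, on average, at 31% of their change in bond order; under 40% counts as early and over 60% as late, so it is early; the per cent of the stretch measures something else, the place on the way.

Which of the two has come further there? At the transition state, C4-C3 is further along than O5-C9.

And do C4-C3 and O5-C9 change together or one after the other? Along the path O5-C9 lags behind C4-C3. On the board we note the two marks: C4-C3 reaches half of its change at 43% of the stretch of the path in which the bonds change, and O5-C9 reaches half of its change at 63% of that stretch. The path runs in one stage.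

We return to the atoms C4, C3, O5 and C9 at a second point of the path, beyond the saddle point: 76% into the stretch of the path in which the bonds change, the electronic energy at B3LYP-D3(BJ)/def2-SVP in the gas phase stands at 3.8 kcal/mol below the complex of the two partners; C4-C3 is 1.58 Å long (bond order 0.91), O5-C9 is 1.85 Å long (0.66).

From the point at 76% of that stretch the energy has 31.8 kcal/mol yet to fall to the minimum at the product end of the path. The step has a reaction energy of -35.6 kcal/mol between the minima at the two ends of the path, in electronic energy at B3LYP-D3(BJ)/def2-SVP in the gas phase.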